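Both paths start from the same two molecules, the alkyne `CC(C)(C)C[C:8]#[CH:9]` and the sulfenic acid `C[S:5][OH:2]`. In the alkyne, C8 carries the chain that ends in the tert-butyl group, and C9 is the terminal carbon, with one hydrogen of its own. In the acid, S5 carries a methyl group and O2, and O2 carries H2. Each path is one reaction step, in which the acid adds across the triple bond. Two bonds form and one breaks on each path, and the bond that breaks is O2-H2 on both. The C8-C9 triple bond becomes a double bond on both, and O2 stays on S5, drawn doubly bonded in the sulfoxide product.

The fork lies in which alkyne carbon takes which atom. The path that puts sulfur on the terminal carbon goes by the name sulfur at less substituted carbon; the one that puts sulfur on the carbon bearing the chain goes by the name sulfur at more substituted carbon. The former is drawn as `CC(C)(C)C[C:8]#[CH:9].C[S:5][OH:2]>>CC(C)(C)C/[CH:8]=[CH:9]/[S@:5](C)=[O:2]`. Here C9-S5 forms and C8-H2 forms, and the product is `C[S@:5](=[O:2])/[CH:9]=[CH:8]/CC(C)(C)C`, with C8 bearing the chain and the former H2. The latter is drawn as `CC(C)(C)C[C:8]#[CH:9].C[S:5][OH:2]>>CC(C)(C)C[C:8](=[CH2:9])[S@:5](C)=[O:2]`. Here C8-S5 forms and C9-H2 forms, and the product is `[CH2:9]=[C:8](CC(C)(C)C)[S@:5](C)=[O:2]`, with C8 bearing both the chain and sulfur, and C9 ending with two hydrogens. How far has each new bond come at each transition state? How high is each barrier? Do the two products differ in energy?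

For the progress of the bonds, bond orders are Wiberg bond orders in the IAO basis, at B3LYP-D3(BJ)/def2-SVP. The path with sulfur on the terminal carbon has a saddle point with C8-H2 at 1.45 Å and C9-S5 at 2.33 Å and O2-H2 at 1.17 Å at the transition state of the sulfur at less substituted carbon path. In this structure, C8-H2 stands at 38% of its change in bond order, and C9-S5 stands at 48% of its change in bond order. The path with sulfur on the chain-bearing carbon has a saddle point with C9-H2 at 1.42 Å and C8-S5 at 2.39 Å and O2-H2 at 1.18 Å at the transition state of the sulfur at more substituted carbon path. Here C9-H2 stands at 40% of its change in bond order, and C8-S5 stands at 44% of its change in bond order.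

What do these two structures come to in energy? For the energies that now enter, the setting, unless another is named: electronic energy, ωB97M-V/def2-TZVP//B3LYP-D3(BJ)/def2-SVP, the gas phase, with a barrier measured from the separated molecules. In the calculation, going from the sulfur at less substituted carbon path to the sulfur at more substituted carbon path lowers the barrier in electronic energy above the separated molecules at ωB97M-V/def2-TZVP//B3LYP-D3(BJ)/def2-SVP in the gas phase by 2.6 kcal/mol, from 16.2 kcal/mol to 13.6 kcal/mol. With that gap, the sulfur at more substituted carbon path is favoured over the sulfur at less substituted carbon path, of the paths computed.

Where do the two transition states part ways? The bond that both paths break is the place to begin: the two paths are about the same in the O2-H2 distance and the share of its change in bond order that O2-H2 has made, all at the transition state. On the passage of the hydrogen along the first path named, at the transition state of the sulfur at less substituted carbon path, O2-H2 and C8-H2 are about equally far along, and on the rival path, at the transition state of the sulfur at more substituted carbon path, O2-H2 and C9-H2 are about equally far along. As for the position of the saddle points, the transition state is central in both paths.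

The new bonds are different bonds on the two paths, each to its own carbon. For the new bond to sulfur, the optimised structures show a C9-S5 distance of 2.33 Å at the transition state of the sulfur at less substituted carbon path and a C8-S5 distance of 2.39 Å at the transition state of the sulfur at more substituted carbon path. For the new bond to hydrogen, they show a C8-H2 distance of 1.45 Å at the transition state of the sulfur at less substituted carbon path and a C9-H2 distance of 1.42 Å at the transition state of the sulfur at more substituted carbon path.

Do the two product sides differ in energy? The reaction energy in electronic energy between the separate, relaxed molecules of the two sides at ωB97M-V/def2-TZVP//B3LYP-D3(BJ)/def2-SVP in the gas phase on the sulfur at less substituted carbon path, -29.6 kcal/mol, and that on the sulfur at more substituted carbon path, -29.5 kcal/mol, are about the same. In the geometry calculation itself, the barrier in electronic energy above the separated molecules at B3LYP-D3(BJ)/def2-SVP in the gas phase on the sulfur at more substituted carbon path, 7.7 kcal/mol, is lower than that on the sulfur at less substituted carbon path, 10.8 kcal/mol.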